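Note to self on a tethered chain. The forecaster thought the electronic pairing in these structures was poor. Here is the step as drawn: `NC(=O)/[CH:2]=[CH:6]/[CH:4]=[CH:7]/COC[CH:1]=[CH2:8]>>NC(=O)[C@H:2]1[CH2:8][C@@H:1]2COC[C@H:7]2[CH:4]=[CH:6]1`. The step drawn here, read from left to right, is an intramolecular Diels-Alder reaction.

Reading the labels off: the primary amide sits on C2, and C2, C6, C4 and C7 make up the diene, with double bonds C6-C2 and C7-C4. From C7 a three-atom link of carbon, oxygen and carbon runs to C1, and C1 and C8 are the terminal vinyl group. Two bonds form, C7-C1 and C2-C8. C4-C6 rises to a double bond, while C7-C4, C6-C2 and C1-C8 each drop to a single bond. The product is a six-membered carbon ring fused to a five-membered ring that holds the oxygen, and the amide stays on its carbon.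

The forecaster reasoned that the amide would draw electron density out of the diene. It expected no help from the vinyl group, whose oxymethylene substituent should be weakly donating at best. It reasoned that the missing Lewis acid and the unmatched pair would push the barrier up. It reasoned that the tether would hold the reacting ends near each other and would lower the entropic cost. The forecaster judged the barrier from those two opposing effects.

On the geometry, the forecaster reasoned that the short tether would pull C7 and C1 together. It expected C7-C1 to be the shorter of the two new contacts, with C2-C8 lagging between the amide-bearing carbon and the bare methylene end. It pictured both new bonds as still long with pyramidalisation under way, and it concluded that the transition state would be central.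

Now the calculation. The saddle point on this path is the trans one, with the amide carbonyl group s-cis to the C6-C2 double bond, and it has a single imaginary frequency of 446i cm-1. The path has a single stage.

Convention for the energies: unless something else is named, barriers are counted from the minimum at the reactant end of the path and given in electronic energy with zero-point energy, in the gas phase, at ωB97M-V/def2-TZVP//B3LYP-D3(BJ)/def2-SVP. The calculation gives a barrier that comes to 22.0 kcal/mol in electronic energy with zero-point energy above the minimum at the reactant end of the path at ωB97M-V/def2-TZVP//B3LYP-D3(BJ)/def2-SVP in the gas phase. The blind forecast of 27.0 kcal/mol for the barrier in electronic energy with zero-point energy above the minimum at the reactant end of the path at ωB97M-V/def2-TZVP//B3LYP-D3(BJ)/def2-SVP in the gas phase was 5.0 kcal/mol too high. Over the whole step the computed result is a reaction energy of -34.2 kcal/mol in electronic energy with zero-point energy between the minima at the two ends of the path at ωB97M-V/def2-TZVP//B3LYP-D3(BJ)/def2-SVP in the gas phase.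

On to the two new contacts. The optimised structure has a C7-C1 distance of 2.15 Å at the transition state. The forecast of 2.18 Å for C7-C1 was 0.03 Å too long, which counts as a hit. For the other contact, the saddle point shows a C2-C8 distance of 2.33 Å. The forecast of 2.38 Å for C2-C8 was 0.05 Å too long, which counts as a hit. For scale, the product has a C7-C1 distance of 1.53 Å at the product end of the path and a C2-C8 distance of 1.54 Å.

One definition for what comes next: the bond orders are of Wiberg's kind, in the IAO basis and the charges are IAO charges, at B3LYP-D3(BJ)/def2-SVP. In those terms the saddle point has C7-C1 with a bond order of 0.37 at the transition state and C2-C8 with a bond order of 0.33. C7-C1 has made 38% of its change in bond order, and C2-C8 has made 33% of its change in bond order. The two forming bonds have made 36% of their change in bond order on average, with a synchronicity of 0.94 at the transition state. Among the bonds of the chain, the saddle point has C4-C6 with a bond order of 1.41 at the transition state, C7-C4 with a bond order of 1.44 and C6-C2 with a bond order of 1.46. The vinyl end has C1-C8 with a bond order of 1.51. Of the stretching of the two forming bonds in the imaginary mode, C7-C1 makes up 50%.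

Last item, the position along the path. The blind forecast that the transition state would be central does not hold: the saddle point is early.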